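In `C[C@H:7]1CN[C:2](=O)[O:8]1>>C[C:7](CN[CH:2]=O)=[O:8]`, C7 bears a methyl group and H7 and stands next to a ring methylene, and C2 is the carbonyl carbon of a carbamate, next to a ring nitrogen. A class here gathers steps in which the same bonds change; in this step a carbon-hydrogen bond forms, a carbon-hydrogen bond breaks, a carbon-oxygen bond breaks and a carbon-oxygen single bond becomes a double bond; its fellow members are steps that start from one molecule, from two public data sets, recomputed here. Of a structure only the changing bonds, and which of them have an atom in common, decide on membership; 9 non-hydrogen atoms is the largest member's size. The reactant is a five-membered cyclic carbamate in which O8 joins C2 to C7, and the methylene and the nitrogen, which bears one hydrogen, complete the ring. C7 is the one stereocentre of the molecule. C2 bears no hydrogen and has bonds to oxygen and nitrogen alone. H7 passes from C7 to C2: C7-H7 breaks and C2-H7 forms. C2-O8 breaks, and this opens the ring. C7-O8 rises to a double bond. At the saddle point the reacting atoms C2, H7, C7 and O8 form a ring of four atoms. The product is an open chain with a new ketone at C7, whose carbonyl oxygen is O8, and a new formamide at C2, where H7 now sits on the carbonyl carbon. It has no stereocentre. B3LYP-D3(BJ)/def2-SVP, gas phase, for energies, geometries and harmonic frequencies alike; in this class one molecule passes through the saddle point, and both barriers count from the minimum at the reactant end of the path. Vibrations keep half a quantum each even at absolute zero: the zero-point energy; its change on the way to the saddle point goes into the barrier. This step's barrier goes from 88.8 kcal/mol in electronic energy to 83.1 kcal/mol with zero-point energy: by -5.7 kcal/mol. In the 63 steps counted for this class the median correction is -4.3 kcal/mol, four in five from -5.5 kcal/mol to -3.4 kcal/mol; this step's correction lies under that range. With only the electronic barrier of a further step in hand: take off 4.3 kcal/mol, keep 1.2 kcal/mol as margin; at least four of five counted steps lay inside. For this step the median correction gives 84.5 kcal/mol, the computed barrier 83.1 kcal/mol: a gap of 1.4 kcal/mol, outside the margin.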